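Let us begin with what is on the board, before any energy. The reaction as drawn is `O=[N+]([O-])/[CH:5]=[CH:6]/[CH:7]=[CH2:8].CN(C)C(=O)C[CH:4]=[O:3]>>CN(C)C(=O)C[C@@H:4]1[C@@H:5]([N+](=O)[O-])[CH:6]=[CH:7][CH2:8][O:3]1`. On the diene `[CH2:8]=[CH:7]/[CH:6]=[CH:5]/[N+](=O)[O-]` the nitro group sits directly on C5, a reacting atom, and C8 at the other end is a bare methylene end. On the aldehyde `CN(C)C(=O)C[CH:4]=[O:3]` the reacting pair is C4 and O3, and C4 carries one hydrogen and a methylene group. That methylene carries the dimethylcarbamoyl group. Our second member keeps the diene and swaps only this group, giving the aldehyde `[O:3]=[CH:4]Cc1c(F)c(F)c(F)c(F)c1F` with a pentafluorophenyl ring on the same methylene. The changed group sits on no reacting atom; it is one carbon removed from C4.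

Two bonds form, C5-C4 and C8-O3, and a ring of six atoms closes. In the drawing C4-O3 drops to a single bond, C6-C7 rises to a double bond, and C5-C6 and C7-C8 drop to single bonds.

What would a chemist make of this one change with only the structures in hand? The forecaster pictured O3 as the electron donor of the pair, leaning on C8. It reasoned that a barrier should fall with anything that feeds density to O3 or eases positive charge at C4. The forecaster expected the pentafluorophenyl ring to pull density out of the carbonyl and make O3 a weaker donor. The forecaster expected a milder pull from the dimethylcarbamoyl group. The forecaster reasoned that its amide oxygen could steady the positive charge at C4 by an electrostatic contact. The forecaster concluded that the dimethylcarbamoyl member should have the lower barrier, and it guessed a size for the gap.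

The setting, unless another is named: electronic energy, ωB97M-V/def2-TZVP//B3LYP-D3(BJ)/def2-SVP, the gas phase, with a barrier measured from the separated molecules. The blind forecast that the dimethylcarbamoyl member would have the lower barrier holds: the barrier in electronic energy above the separated molecules at ωB97M-V/def2-TZVP//B3LYP-D3(BJ)/def2-SVP in the gas phase for the dimethylcarbamoyl member, 20.5 kcal/mol, is lower than that for the pentafluorophenyl member, 24.5 kcal/mol. On the size of the gap, the blind forecast of 2.0 kcal/mol for the gap by which the dimethylcarbamoyl member would lie below the other, both barriers taken in electronic energy above the separated molecules at ωB97M-V/def2-TZVP//B3LYP-D3(BJ)/def2-SVP in the gas phase, came out 2.0 kcal/mol too small, which counts as a hit. Read from one member to the other, the barrier in electronic energy above the separated molecules at ωB97M-V/def2-TZVP//B3LYP-D3(BJ)/def2-SVP in the gas phase of the pentafluorophenyl member lies 4.0 kcal/mol above that of the dimethylcarbamoyl member.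

Now we go to the two transition states. In both, the reacting atoms form a ring of six atoms, and the shape is exo. For what comes next, the bond orders are of Wiberg's kind, in the IAO basis, at B3LYP-D3(BJ)/def2-SVP.

We take up C5-C4 now, the new bond at C4. C5-C4 at the transition state of the pentafluorophenyl member, 2.22 Å, is longer than that bond at the transition state of the dimethylcarbamoyl member, 2.12 Å. In the calculation, C5-C4 stands at 42% of its change in bond order at the transition state of the dimethylcarbamoyl member, and C5-C4 stands at 37% of its change in bond order at the transition state of the pentafluorophenyl member.

Then comes C8-O3, the new bond at the other end of the ring. C8-O3 at the transition state of the dimethylcarbamoyl member, 1.95 Å, is longer than that bond at the transition state of the pentafluorophenyl member, 1.91 Å. The share of its change in bond order that C8-O3 has made at the transition state of the dimethylcarbamoyl member, 42%, and that at the transition state of the pentafluorophenyl member, 45%, are about the same.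

Now we look at each member's own balance. C5-C4 and C8-O3 are about equally far along at the transition state of the dimethylcarbamoyl member. The transition state is central in both members.

Where does the step end? In the calculation, the reaction energy in electronic energy between the separate, relaxed molecules of the two sides at ωB97M-V/def2-TZVP//B3LYP-D3(BJ)/def2-SVP in the gas phase for the dimethylcarbamoyl member, -28.8 kcal/mol, and that for the pentafluorophenyl member, -27.9 kcal/mol, are about the same. The same structures offer a second pair of barriers: the barrier in electronic energy above the separated molecules at B3LYP-D3(BJ)/def2-SVP in the gas phase for the dimethylcarbamoyl member, 13.1 kcal/mol, is lower than that for the pentafluorophenyl member, 17.5 kcal/mol.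

Does the C5-C4 distance at the transition state go along with the barrier here?

In this pair the lower barrier in electronic energy above the separated molecules at ωB97M-V/def2-TZVP//B3LYP-D3(BJ)/def2-SVP in the gas phase goes with the shorter C5-C4 distance at the transition state.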